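`CCS[Si:7]C.C[SiH:8](C)C`

Si7 bears a methyl group and an ethylthio group, bound through sulfur, and nothing else. Si8 bears three methyl groups and H8. The step is drawn as `CCS[Si:7]C.C[SiH:8](C)C>>CCS[Si@H:7](C)[Si:8](C)(C)C`. Si7-Si8 and Si7-H8 form and Si8-H8 breaks, so H8 moves from Si8 to Si7. As drawn, from left to right, this step is an insertion of a silylene into the Si-H bond of a hydrosilane. The silylene in this step bears a hetero atom on its silicon.

What should these structures do? The forecaster pictured Si7 as a divalent centre with a lone pair and an empty orbital. It reasoned that the empty orbital would take up electron density from Si8-H8 and that the lone pair would reach toward Si8 only afterwards. It expected H8 to begin bridging between Si8 and Si7 and Si8-H8 to break ahead of Si7-Si8. Such a path would run through one transition state in two stages, with hydrogen transfer and then silicon-silicon closure.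

How hard should this be? The forecaster reasoned that the ethylthio group would donate a lone pair into the empty orbital on Si7 and that a real barrier should result. The forecaster argued that the three methyl groups on Si8 would offset part of this.

Where should the transition state sit? The forecaster reasoned that H8 would be only partly transferred there and that Si7-Si8 would still be long. It concluded that the transition state would sit roughly midway, neither clearly early nor late.

Now the path itself. Unless something else is named, an energy here is an electronic energy at B3LYP-D3(BJ)/def2-SVP in the gas phase, and a barrier is counted from the complex of the two partners. Throughout, by bond order is meant the Wiberg bond order in the IAO basis. Where do Si7-Si8, Si7-H8 and Si8-H8 stand on the way up? At 50% of the stretch of the path in which the bonds change the electronic energy at B3LYP-D3(BJ)/def2-SVP in the gas phase is 11.2 kcal/mol above the complex of the two partners, with Si7-Si8 at 2.60 Å (bond order 0.36), Si7-H8 at 1.77 Å (0.41), Si8-H8 at 1.59 Å (0.53).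

Where does the transition state lie? The transition state lies at 68% of the stretch of the path in which the bonds change.

How high is it? The calculation puts it at a barrier of 10.2 kcal/mol in electronic energy above the complex of the two partners at ωB97M-V/def2-TZVP//B3LYP-D3(BJ)/def2-SVP in the gas phase. On the path itself the optimised structures give a barrier of 13.4 kcal/mol in electronic energy above the complex of the two partners at B3LYP-D3(BJ)/def2-SVP in the gas phase. The blind forecast of 10.0 kcal/mol for the barrier in electronic energy above the complex of the two partners at B3LYP-D3(BJ)/def2-SVP in the gas phase was 3.4 kcal/mol too low.

How far have the bonds come at that saddle point? The blind forecast that the transition state would be central holds: the three forming and breaking bonds have made 57% of their change in bond order at the transition state, on average: by that measure (under 40% early, over 60% late) it is central; where it lies on the way, in per cent of the stretch, is another measure.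

Do the three bonds change together or one after the other? Si7-Si8 reaches half of its change at 63% of the stretch of the path in which the bonds change, Si7-H8 reaches half of its change at 64% of that stretch, and Si8-H8 reaches half of its change at 65% of that stretch. The blind forecast that the path would run in two stages does not hold: along the path the bonds change in one stage. As for the sequence of Si8-H8 and Si7-Si8, the forecast that Si8-H8 would change before Si7-Si8 along the path stays open: the calculation does not settle it.

What remains of Si8-H8 at the close of the stretch? At 100% of the stretch of the path in which the bonds change the electronic energy at B3LYP-D3(BJ)/def2-SVP in the gas phase is 0.9 kcal/mol above the complex of the two partners, with Si7-Si8 at 2.37 Å (bond order 0.86), Si7-H8 at 1.54 Å (0.90), Si8-H8 at 2.46 Å (0.03). At 100% of that stretch the path is not yet at its end: the energy there lies 30.4 kcal/mol above the minimum at the product end of the path. The step as a whole has a -29.5 kcal/mol reaction energy in electronic energy between the minima at the two ends of the path at B3LYP-D3(BJ)/def2-SVP in the gas phase.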